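As drawn, the reactant `[CH2:6]=[CH:7]/[CH:9]=[C:8](\[CH:1]=[CH2:3])N(C)C` is an open chain of six carbon atoms with three double bonds, C3 to C1, C8 to C9 and C7 to C6. The two ends, C3 and C6, are methylene groups. The only substituent is a dimethylamino group, and it sits on C8, an inner carbon of the chain that is joined to C1 on one side and to C9 on the other. The product `CN(C)[C:8]1=[CH:1][CH2:3][CH2:6][CH:7]=[CH:9]1` is a six-membered ring that keeps the amino group on C8. Comparing the two drawings gives the list of changes. The bond C6-C3 forms. C8-C1 rises to a double bond, and C7-C9 rises to a double bond. C6-C7 drops to a single bond, C9-C8 drops to a single bond, and C1-C3 drops to a single bond. No bond of the drawing is lost altogether.

From the structures alone, a forecaster reasoned that the step would be a thermal ring closure of a conjugated triene with one saddle point and no intermediate. The forecaster argued that bond order would be spread evenly around the cycle, so that the saddle point should sit midway between the two ends. For the height, the forecaster thought that the amino group would push electron density into the chain and give the new bond some polar help. It reasoned that a substituent on an inner carbon should count for less than one on a terminal carbon, so the barrier was expected to lie only slightly under that of the bare triene.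

Two conventions come ahead of the computed values. For the energies, unless something else is named, an energy here is an electronic energy at B3LYP-D3(BJ)/def2-SVP in the gas phase, and a barrier is counted from the minimum at the reactant end of the path. For the bonds, the bond orders are of Wiberg's kind, in the IAO basis and the charges are IAO charges.

What deserves attention along the path is the distance between the two methylene ends. At the top of the profile, at 44% of the stretch of the path in which the bonds change the electronic energy at B3LYP-D3(BJ)/def2-SVP in the gas phase is 24.0 kcal/mol above the minimum at the reactant end of the path, with C6-C3 at 2.23 Å (bond order 0.42). This is the place of the saddle point: the transition state lies at 44% of the stretch of the path in which the bonds change. On its position, the blind forecast that the transition state would be central holds: judged by how far the bond changes have come, the transition state is central.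

The next thing to look at is the same pair of atoms close to the product end of the path. There, at 95% of the stretch of the path in which the bonds change the electronic energy at B3LYP-D3(BJ)/def2-SVP in the gas phase is 2.5 kcal/mol below the minimum at the reactant end of the path, with C6-C3 at 1.70 Å (bond order 0.95). As to the shape of the profile, the blind forecast that the path would run in one stage holds: the path runs in one stage.

The remaining question is how high the step is. The path's own level yields a barrier in electronic energy above the minimum at the reactant end of the path at B3LYP-D3(BJ)/def2-SVP in the gas phase that comes to 24.0 kcal/mol. A single-point energy on the same geometries leads to a barrier in electronic energy above the minimum at the reactant end of the path at ωB97M-V/def2-TZVP//B3LYP-D3(BJ)/def2-SVP in the gas phase that comes to 27.5 kcal/mol. The blind forecast of 27.0 kcal/mol for the barrier in electronic energy above the minimum at the reactant end of the path at B3LYP-D3(BJ)/def2-SVP in the gas phase lies 3.0 kcal/mol over the calculated value.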